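What exactly changes, bond by bond, when this sultine gives off sulfur dioxide?

Let us start with the groups around the reacting atoms in the drawing: `O=C(C(F)(F)F)[C@@H:8]1[CH:5]=[CH:3][CH2:2][O:7][S@@:1]1=O>>O=C(C(F)(F)F)/[CH:8]=[CH:5]\[CH:3]=[CH2:2].O=[S:1]=[O:7]`. The step drawn here, read from left to right, is a retro-hetero-Diels-Alder loss of sulfur dioxide from a sultine to a diene.

On the left stands one molecule, a six-membered ring of S1, O7, C2, C3, C5 and C8. C8 carries one hydrogen and a carbonyl group that bears a trifluoromethyl group, and its ring neighbours are S1 and C5. S1 carries a further oxygen, drawn double, and its ring neighbours are C8 and O7. C2 is a methylene group between O7 and C3. C3 and C5 each carry one hydrogen and are joined by a double bond.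

On the right stand two molecules. One is the open-chain diene, with the carbonyl group on C8 at one end and the methylene group C2 at the other. The second is sulfur dioxide, made up of S1, O7 and the further oxygen.

Between the two sides, C8-S1 breaks and C2-O7 breaks. C8-C5 rises to a double bond, drawn cis, with the carbonyl carbon and C3 on the same side. C3-C2 rises to a double bond as well. C5-C3 drops to a single bond. O7-S1 rises to a double bond.

The geometries come from B3LYP-D3(BJ)/def2-SVP and stay the same at both levels; electronic energies in the gas phase are used throughout; by reaction energy is meant the difference between the separate, relaxed molecules of the two sides. This step's reaction energy reads 8.2 kcal/mol at B3LYP-D3(BJ)/def2-SVP and 2.7 kcal/mol at ωB97M-V/def2-TZVP, a shift of -5.5 kcal/mol. Within the class, over 326 counted steps, the shift has its median at -5.8 kcal/mol; -6.9 kcal/mol to -4.1 kcal/mol holds eight of ten; this step, one of those counted, lies inside that span. With a further step of this class in hand, take 5.8 kcal/mol off its reaction energy at B3LYP-D3(BJ)/def2-SVP to estimate the one at ωB97M-V/def2-TZVP, with a margin of 1.7 kcal/mol (how far the span above reaches from its median); the margin tells how well the one level can stand in for the other in this class, not how accurate either is. For this step the rule yields 8.2 kcal/mol less 5.8 kcal/mol, that is 2.4 kcal/mol, against 2.7 kcal/mol at ωB97M-V/def2-TZVP, a gap of 0.3 kcal/mol, inside the margin.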